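Notes to self, on this ring closure. Start with the partners as drawn. In `O=[C:4]=[CH:1]Br` the carbon C4 sits in the middle of a cumulated pair of double bonds: one goes to its own oxygen, the other to C1. C1 carries a bromine and a hydrogen. In `COC(OC)[CH:9]=[O:3]` the aldehyde carbon C9 is double-bonded to O3 and carries a hydrogen, and next to it stands a carbon with two methoxy groups on it.

Now the product, `COC(OC)[C@@H:9]1[C@H:1](Br)[C:4](=O)[O:3]1`. It contains a four-membered ring made of three carbons and one oxygen. Reading the labels, C1 is joined to C9 and C4 is joined to O3, so two bonds form and the ketene carbons end up across the aldehyde double bond. C1-C4 drops to a single bond. C9-O3 drops to a single bond as well. C4 keeps its own oxygen as a carbonyl, the bromine stays on C1, and the carbon with the two methoxy groups stays on C9. In the ring, then, the bromine-bearing carbon and the carbon with the side chain are neighbours, and O3 links C9 to the carbonyl carbon.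

What is open? Where on the path does the transition state lie? Do C1-C9 and C4-O3 change together or one after the other? And how high is the barrier?

Ground rules for these notes: the level is B3LYP-D3(BJ)/def2-SVP in the gas phase and the energies are given in electronic energy, unless something else is named; a barrier is counted from the complex of the two partners. For how far a bond has come, bond orders are Wiberg bond orders in the IAO basis.

Now I walk the path from the reactant end. The things to look at are the two contacts between the partners, C1-C9 and C4-O3, each with its length and bond order. 25% into the stretch of the path in which the bonds change, the electronic energy at B3LYP-D3(BJ)/def2-SVP in the gas phase stands at 23.6 kcal/mol above the complex of the two partners; C1-C9 is 2.22 Å long (bond order 0.29), C4-O3 is 1.93 Å long (0.32).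

Next, the saddle point itself. The transition state lies at 26% of the stretch of the path in which the bonds change. Judged by how far the bond changes have come, the transition state is early.

Its height is the next thing to write down. The step has to pass a barrier of 23.6 kcal/mol in electronic energy above the complex of the two partners at B3LYP-D3(BJ)/def2-SVP in the gas phase. The second figure to keep right beside it is a barrier of 25.1 kcal/mol in electronic energy above the complex of the two partners at ωB97M-V/def2-TZVP//B3LYP-D3(BJ)/def2-SVP in the gas phase.

Back to the pair of new bonds and the question of their order. Here C1-C9 is half changed at 35% of the stretch of the path in which the bonds change, and C4-O3 is half changed at 35% of that stretch. Along the path the bonds change in one stage.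

Now the product end of the path, with the four ring atoms in place and the same two contacts to read once more. 99% into the stretch of the path in which the bonds change, the electronic energy at B3LYP-D3(BJ)/def2-SVP in the gas phase stands at 14.9 kcal/mol below the complex of the two partners; C1-C9 is 1.59 Å long (bond order 0.94), C4-O3 is 1.39 Å long (0.98).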